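Which groups sit on the reacting atoms? In the ketene `CO[C:8](C)=[C:7]=O`, C8 carries a methoxy group and a methyl group, and C7 stands between C8 and the ketene oxygen. In the aldehyde `FC(F)[CH:4]=[O:6]`, C4 carries a hydrogen and a difluoromethyl group, and O6 is the carbonyl oxygen.

What has to change on the way to the product? C8-C4 forms and C7-O6 forms. C8-C7 drops to a single bond, and C4-O6 drops to a single bond. The product `CO[C@@]1(C)C(=O)O[C@@H]1C(F)F` holds a ring of four atoms, three carbons and one oxygen.

How high is the saddle point between these two ends? Any answer needs a kind of energy, a zero, a level of theory and a medium. Here, energies are given in electronic energy at ωB97M-V/def2-TZVP//B3LYP-D3(BJ)/def2-SVP in the gas phase, unless something else is named, and a barrier is counted from the separated molecules. For this step the calculation gives a 13.7 kcal/mol barrier in electronic energy above the separated molecules at ωB97M-V/def2-TZVP//B3LYP-D3(BJ)/def2-SVP in the gas phase.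

What becomes of the number when the geometries stay as they are and the method for the energy is swapped? In the calculation, on the geometries optimised at B3LYP-D3(BJ)/def2-SVP, the saddle point's and those of the minima on both sides, the barrier in electronic energy above the separated molecules in the gas phase comes to 8.7 kcal/mol at B3LYP-D3(BJ)/def2-SVP, 14.2 kcal/mol at B3LYP/6-31G(d), 12.7 kcal/mol at B3LYP-D3(BJ)/def2-TZVP, 10.9 kcal/mol at M06-2X/6-31G(d) and 13.7 kcal/mol at ωB97M-V/def2-TZVP.

How far does each of these stand from the level that produced the geometries? Take that level as the reference point for three comparisons. Staying with the same functional and changing the basis set alone, going from B3LYP-D3(BJ)/def2-SVP to B3LYP-D3(BJ)/def2-TZVP//B3LYP-D3(BJ)/def2-SVP, in electronic energy in the gas phase, raises the barrier, counted from the separated molecules, by 4.0 kcal/mol. The next comparison swaps both the method and the basis set, and going from B3LYP-D3(BJ)/def2-SVP to B3LYP/6-31G(d)//B3LYP-D3(BJ)/def2-SVP, in electronic energy in the gas phase, raises the barrier, counted from the separated molecules, by 5.5 kcal/mol. In the remaining comparison, going from B3LYP-D3(BJ)/def2-SVP to M06-2X/6-31G(d)//B3LYP-D3(BJ)/def2-SVP, in electronic energy in the gas phase, raises the barrier, counted from the separated molecules, by 2.2 kcal/mol.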